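Let us put the step on the board: `COC(=O)[N:6]=[N+:7]=[N-:5].C[C:8]#[C:1]c1ccco1>>COC(=O)[n:6]1[n:7][n:5][c:8](C)[c:1]1-c1ccco1`. We start with what sits on the reacting atoms. In the azide, N6 carries the ester group and N5 is the terminal nitrogen, with N7 between them. In the alkyne, C1 carries a furan ring and C8 carries a methyl group. On the right-hand side N6 is bonded to C1 and N5 to C8, so two bonds form, N6-C1 and N5-C8. The furan ring now stands on the carbon next to the nitrogen with the ester group. As drawn, from left to right, this step is a 1,3-dipolar cycloaddition of an azide to an alkyne.

We locate the saddle point and the minima on both sides at B3LYP-D3(BJ)/def2-SVP, and every other level we use is a single point on those geometries. That leaves three questions on the board. How high is the barrier for this step? How much energy does the step release? How far do those two numbers differ from one level to the next?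

For a start, what follows is electronic energy at B3LYP-D3(BJ)/def2-SVP in the gas phase, with each barrier counted from the separated molecules, wherever nothing else is named. The calculation gives a barrier of 14.8 kcal/mol above the separated molecules, in electronic energy at B3LYP-D3(BJ)/def2-SVP in the gas phase. For the whole step we have a reaction energy that comes to -64.5 kcal/mol between the separate, relaxed molecules of the two sides, in electronic energy at B3LYP-D3(BJ)/def2-SVP in the gas phase.

Now we keep those geometries and change the level. Two of our levels carry one functional name and differ in basis set, and we take that pair next. The first of the pair has a barrier of 21.4 kcal/mol above the separated molecules, in electronic energy at ωB97X-D/6-311+G(d,p)//B3LYP-D3(BJ)/def2-SVP in the gas phase. Over the whole step it has a reaction energy that comes to -63.0 kcal/mol between the separate, relaxed molecules of the two sides, in electronic energy at ωB97X-D/6-311+G(d,p)//B3LYP-D3(BJ)/def2-SVP in the gas phase. Going from B3LYP-D3(BJ)/def2-SVP to ωB97X-D/6-311+G(d,p)//B3LYP-D3(BJ)/def2-SVP, in electronic energy in the gas phase, raises the barrier, counted from the separated molecules, by 6.6 kcal/mol.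

The second of the pair brings a barrier of 24.1 kcal/mol above the separated molecules, in electronic energy at ωB97X-D/def2-TZVP//B3LYP-D3(BJ)/def2-SVP in the gas phase. Its figure for the whole step is a reaction energy that comes to -60.4 kcal/mol between the separate, relaxed molecules of the two sides, in electronic energy at ωB97X-D/def2-TZVP//B3LYP-D3(BJ)/def2-SVP in the gas phase. Going from B3LYP-D3(BJ)/def2-SVP to ωB97X-D/def2-TZVP//B3LYP-D3(BJ)/def2-SVP, in electronic energy in the gas phase, raises the barrier, counted from the separated molecules, by 9.3 kcal/mol.

Two levels remain on the board, and each has a functional name of its own. We write down the first of them, with a barrier of 21.9 kcal/mol above the separated molecules, in electronic energy at ωB97M-V/def2-TZVP//B3LYP-D3(BJ)/def2-SVP in the gas phase. Beside it goes a reaction energy that comes to -62.6 kcal/mol between the separate, relaxed molecules of the two sides, in electronic energy at ωB97M-V/def2-TZVP//B3LYP-D3(BJ)/def2-SVP in the gas phase. Going from B3LYP-D3(BJ)/def2-SVP to ωB97M-V/def2-TZVP//B3LYP-D3(BJ)/def2-SVP, in electronic energy in the gas phase, raises the barrier, counted from the separated molecules, by 7.1 kcal/mol.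

The last name on our list has a barrier of 25.5 kcal/mol above the separated molecules, in electronic energy at M06-2X/def2-TZVP//B3LYP-D3(BJ)/def2-SVP in the gas phase. Its entry for the whole step is a reaction energy that comes to -58.7 kcal/mol between the separate, relaxed molecules of the two sides, in electronic energy at M06-2X/def2-TZVP//B3LYP-D3(BJ)/def2-SVP in the gas phase. Going from B3LYP-D3(BJ)/def2-SVP to M06-2X/def2-TZVP//B3LYP-D3(BJ)/def2-SVP, in electronic energy in the gas phase, raises the barrier, counted from the separated molecules, by 10.7 kcal/mol.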